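`COC(=O)[C:6]([CH2:8][C@H:4](OC)[CH:7]=[CH2:3])=[CH2:9]`

How high is the barrier for this step, and how much does that number change from one level of theory to another?

Two bonds are at stake: C3-C9 has to form and C4-C8 has to break, in the step `COC(=O)[C:6]([CH2:8][C@H:4](OC)[CH:7]=[CH2:3])=[CH2:9]>>COC(=O)[C:6](=[CH2:8])[CH2:9][CH2:3]/[CH:7]=[CH:4]\OC`.

Read the left side of that drawing. C6 carries the ester group and is doubly bonded to C9. C8 joins C6 to C4, and C4 carries the methoxy group and C7, which is doubly bonded to C3. C3 and C9 are both methylene ends, and the new bond joins these two carbons. The double bonds then change places: C7-C4 rises to a double bond and C8-C6 rises to a double bond, while C3-C7 drops to a single bond and C6-C9 drops to a single bond. On the right side, the methoxy group stands on C4, now doubly bonded to C7, and the ester group stands on C6, now doubly bonded to C8.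

As drawn, from left to right, this step is a Cope rearrangement.

The saddle point and the minima on both sides were optimised at B3LYP-D3(BJ)/def2-SVP. At that saddle point the reacting atoms C3, C7, C4, C8, C6 and C9 form a ring of six atoms, in a chair shape. Each other level in this answer is a single point on those geometries.

That leaves three open questions. How high is the barrier at each level? What reaction energy does each level give? And how far does each single-point barrier stand from the barrier at the level of the geometry?

One convention comes ahead of any energy: unless the sentence names something else, read every energy as electronic energy at B3LYP-D3(BJ)/def2-SVP in the gas phase and every barrier as measured from the reactant at its lowest located minimum.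

Take the barrier. For the level of the geometry, the calculation finds a 26.0 kcal/mol barrier above the reactant at its lowest located minimum, in electronic energy at B3LYP-D3(BJ)/def2-SVP in the gas phase. The first single point yields a 27.9 kcal/mol barrier above the reactant at its lowest located minimum, in electronic energy at B3LYP/6-31G(d)//B3LYP-D3(BJ)/def2-SVP in the gas phase. From the second single point comes a 26.6 kcal/mol barrier above the reactant at its lowest located minimum, in electronic energy at PBE0-D3(BJ)/def2-SVP//B3LYP-D3(BJ)/def2-SVP in the gas phase. The third single point yields a 32.0 kcal/mol barrier above the reactant at its lowest located minimum, in electronic energy at ωB97X-D/def2-TZVP//B3LYP-D3(BJ)/def2-SVP in the gas phase.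

Now the far end of the path, the product set against the reactant. The level of the geometry yields a reaction energy of -6.0 kcal/mol between the reactant and the product, each at its lowest located minimum, in electronic energy at B3LYP-D3(BJ)/def2-SVP in the gas phase. The first single point brings a reaction energy of -4.8 kcal/mol between the reactant and the product, each at its lowest located minimum, in electronic energy at B3LYP/6-31G(d)//B3LYP-D3(BJ)/def2-SVP in the gas phase. With the second single point there is a reaction energy of -6.2 kcal/mol between the reactant and the product, each at its lowest located minimum, in electronic energy at PBE0-D3(BJ)/def2-SVP//B3LYP-D3(BJ)/def2-SVP in the gas phase. The third single point brings a reaction energy of -5.3 kcal/mol between the reactant and the product, each at its lowest located minimum, in electronic energy at ωB97X-D/def2-TZVP//B3LYP-D3(BJ)/def2-SVP in the gas phase.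

Back to the barriers, for the last question, with the levels in the same order. Here is the first single point against the level of the geometry: with B3LYP-D3(BJ)/def2-SVP as the reference, B3LYP/6-31G(d)//B3LYP-D3(BJ)/def2-SVP gives a barrier, counted from the reactant at its lowest located minimum, that is 1.9 kcal/mol higher, in electronic energy in the gas phase. The second single point comes next: with B3LYP-D3(BJ)/def2-SVP as the reference, PBE0-D3(BJ)/def2-SVP//B3LYP-D3(BJ)/def2-SVP moves the barrier, counted from the reactant at its lowest located minimum, by no more than 0.6 kcal/mol, in electronic energy in the gas phase: the two values count as about the same. That leaves the third single point: with B3LYP-D3(BJ)/def2-SVP as the reference, ωB97X-D/def2-TZVP//B3LYP-D3(BJ)/def2-SVP gives a barrier, counted from the reactant at its lowest located minimum, that is 6.0 kcal/mol higher, in electronic energy in the gas phase.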